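I start with the drawing, `C[C:8]([C:3](N)=[O:2])=[C:9](O)O`. C8 carries a methyl group. It is joined to C3 on one side and to C9 on the other. C3 is the carbon of an amide group: it bears the amino group and the double bond to O2. C9 bears two hydroxyl groups and is drawn with a double bond to C8.

Now the product, `C[C:8]1=[C:3](N)[O:2][C:9]1(O)O`. O2 is bonded to C9 there. That is the one new bond, and C9-O2 forms. Nothing is marked as breaking. I go round the rest. C9-C8 drops to a single bond. C3-C8 rises to a double bond. C3-O2 drops to a single bond. The product ring as drawn has four members, and the two hydroxyl groups stay on C9.

At the saddle point the reacting atoms O2, C3, C8 and C9 form a ring of four atoms. I commit to that as the step.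

Now I need an energy, and a convention comes with it. For what comes next, energies are given in electronic energy at B3LYP-D3(BJ)/def2-SVP in the gas phase, unless something else is named, and a barrier is counted from the minimum at the reactant end of the path. The saddle point and the minima on both sides were optimised at B3LYP-D3(BJ)/def2-SVP. Every other level is a single point on those geometries.

My questions are these. How high is the barrier at the geometry's own level? What does each of the other levels give for it? Which way does each shift go, and by how much?

I take the levels by name, one after another. For the closure of this ring, with the saddle point and the minima on both sides kept as optimised at B3LYP-D3(BJ)/def2-SVP, the barrier in electronic energy above the minimum at the reactant end of the path in the gas phase comes to 57.7 kcal/mol at B3LYP-D3(BJ)/def2-SVP, 57.1 kcal/mol at B3LYP/def2-SVP, 56.3 kcal/mol at M06-2X/def2-TZVP and 53.2 kcal/mol at ωB97M-V/def2-TZVP.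

The reaction energies come next, in the same order. At the geometry's own level the calculation finds a 52.8 kcal/mol reaction energy in electronic energy between the minima at the two ends of the path at B3LYP-D3(BJ)/def2-SVP in the gas phase. The next level in the row has a 51.5 kcal/mol reaction energy in electronic energy between the minima at the two ends of the path at B3LYP/def2-SVP//B3LYP-D3(BJ)/def2-SVP in the gas phase. Then comes a 46.4 kcal/mol reaction energy in electronic energy between the minima at the two ends of the path at M06-2X/def2-TZVP//B3LYP-D3(BJ)/def2-SVP in the gas phase. The closing entry of the row is a 45.5 kcal/mol reaction energy in electronic energy between the minima at the two ends of the path at ωB97M-V/def2-TZVP//B3LYP-D3(BJ)/def2-SVP in the gas phase.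

Now the shifts of the barrier against the geometry's own level, again in that order. In electronic energy in the gas phase, the change from B3LYP-D3(BJ)/def2-SVP to B3LYP/def2-SVP//B3LYP-D3(BJ)/def2-SVP moves the barrier, counted from the minimum at the reactant end of the path, by 0.6 kcal/mol, which counts as about the same. In electronic energy in the gas phase, the change from B3LYP-D3(BJ)/def2-SVP to M06-2X/def2-TZVP//B3LYP-D3(BJ)/def2-SVP lowers the barrier, counted from the minimum at the reactant end of the path, by 1.4 kcal/mol. In electronic energy in the gas phase, the change from B3LYP-D3(BJ)/def2-SVP to ωB97M-V/def2-TZVP//B3LYP-D3(BJ)/def2-SVP lowers the barrier, counted from the minimum at the reactant end of the path, by 4.5 kcal/mol.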